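`CC(C)[C:4](C)=[CH2:7].C[C:2](=[O:1])[O:6][OH:9]>>CC(C)[C@@:4]1(C)[CH2:7][O:9]1.C[C:2]([OH:1])=[O:6]`

`CC(C)[C:4](C)=[CH2:7].FC(F)(F)[C:2](=[O:1])[O:6][OH:9]>>CC(C)[C@:4]1(C)[CH2:7][O:9]1.FC(F)(F)[C:2]([OH:1])=[O:6]`

As drawn, from left to right, either reaction is an epoxidation of an alkene by a peracid (the Prilezhaev reaction).

The alkene stays the same in both reactions: a terminal alkene whose C4 carries a methyl group and an isopropyl group and whose C7 is a methylene end. The reacting chain of the peracid stays the same too: C2 holds O1 by a double bond and O6 by a single bond, and O6 is joined to O9, which carries H9. The peracid is peracetic acid in the methyl member and trifluoroperacetic acid in the trifluoromethyl member. In both members O9 passes to the alkene: C7-O9 and C4-O9 form, O9-O6 breaks, and C7-C4 drops to a single bond. H9 changes oxygen: O9-H9 breaks and H9-O1 forms. C2-O1 drops to a single bond, and O6-C2 rises to a double bond. The one changed group sits on C2, a methyl group in the methyl member and a trifluoromethyl group in the trifluoromethyl member. C2 keeps its three neighbours, and only its two bonds to oxygen change order. O9 stands two bonds from C2, and the alkene carbons belong to the other molecule. The products are an epoxide, a three-membered ring of two carbons and one oxygen, and a carboxylic acid: acetic acid from the methyl member, trifluoroacetic acid from the trifluoromethyl member. The two drawn epoxides are mirror images, but the hand is arbitrary: each reaction gives both enantiomers.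

The numbers compared are electronic energies at B3LYP-D3(BJ)/def2-SVP; both media are asked on one set of geometries, optimised in the gas phase; either member's barrier starts from the separated molecules; two barriers that lie 1.0 kcal/mol or less apart count as too close to call.

The barriers in the gas phase are 9.2 kcal/mol for the methyl member and 3.2 kcal/mol for the trifluoromethyl member; the trifluoromethyl member's is the lower by 6.0 kcal/mol.

In a conductor-like polarizable continuum model of toluene one finds a barrier of 8.2 kcal/mol for the methyl member and of 2.3 kcal/mol for the trifluoromethyl member; the gap is 5.9 kcal/mol, and the lower barrier is the trifluoromethyl member's.

From the gas phase to the conductor-like model of toluene the methyl member's barrier moves by -1.0 kcal/mol and the trifluoromethyl member's by -0.9 kcal/mol; taken as the trifluoromethyl member's barrier less the methyl member's, the gap is -6.0 kcal/mol in the gas phase and -5.9 kcal/mol in the conductor-like model of toluene, a move of 0.1 kcal/mol.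

With 549 pairs of 402 reactions of this class counted, the same change of medium moves a barrier by 0.8 kcal/mol in the median and a pair's gap by 0.3 kcal/mol, sizes without sign; eight of ten gaps move by 0.7 kcal/mol or less; counted over the 388 pairs whose gap is called in the gas phase: the same order in the conductor-like model of toluene in 357, the other order in none, too close to call in 31; this pair is one of those counted.

When a further pair of the class is taken up, the gap in the gas phase stands for the gap in the conductor-like model of toluene, give or take 0.7 kcal/mol in eight cases of ten; a barrier by itself moves by 0.8 kcal/mol in the median, at least twice as far as a gap (0.3 kcal/mol); these numbers are on the change of medium alone, not on how true the continuum model is.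

Worked on this pair: a move of 0.1 kcal/mol, within the 0.7 kcal/mol that eight of ten keep; and the order stands: the lower barrier is the trifluoromethyl member's in the gas phase and in the conductor-like model of toluene.

How often such an estimate holds was counted on some computed cases of the class; for further cases it may hold less often.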